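`C[CH:2]=[N+:8]=[N-:9].CN(C)C(=O)C[C:5]#[CH:1]`

The ring in which the bonds change has five atoms, C2, N8 and N9 from one molecule and C1 and C5 from the other, and the drawn reaction lays them out: `C[CH:2]=[N+:8]=[N-:9].CN(C)C(=O)C[C:5]#[CH:1]>>CN(C)C(=O)C[C:5]1=[CH:1][N:9]=[N:8][C@H:2]1C`. Reading across the arrow, two new bonds close this ring, C2-C5 and N9-C1. C2-N8 drops to a single bond. The triple bond C5-C1 ends as a double bond. The methyl group stays on C2, and the side chain with the dimethylamide group stays on C5. As drawn, from left to right, this step is a 1,3-dipolar cycloaddition of a diazo compound to an alkyne.

How high is the barrier of this step? And which number deserves that name, given that one saddle point can be counted in several kinds of energy and from more than one starting point?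

Here the level is ωB97M-V/def2-TZVP//B3LYP-D3(BJ)/def2-SVP in the gas phase, energies are told in electronic energy and a barrier is measured from the separated molecules, save where something else is named. The bare count gives a barrier of 12.0 kcal/mol above the separated molecules, in electronic energy at ωB97M-V/def2-TZVP//B3LYP-D3(BJ)/def2-SVP in the gas phase. Taking the kinds of energy in turn, the next one brings a barrier of 13.6 kcal/mol above the separated molecules, in electronic energy with zero-point energy at ωB97M-V/def2-TZVP//B3LYP-D3(BJ)/def2-SVP in the gas phase. Then comes a barrier of 12.8 kcal/mol above the separated molecules, in enthalpy at ωB97M-V/def2-TZVP//B3LYP-D3(BJ)/def2-SVP in the gas phase. The move to free energy brings a barrier of 26.5 kcal/mol above the separated molecules, in free energy (harmonic, 1 atm) at ωB97M-V/def2-TZVP//B3LYP-D3(BJ)/def2-SVP in the gas phase.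

The treatment of low modes after Grimme gives each vibration an entropy between that of a harmonic oscillator and that of a free rotor, the softer the vibration the closer to the rotor, while zero-point energy and enthalpy stay harmonic. With this treatment the saddle point stands at a barrier of 26.9 kcal/mol above the separated molecules, in free energy (low modes after Grimme, 1 atm) at ωB97M-V/def2-TZVP//B3LYP-D3(BJ)/def2-SVP in the gas phase. What does the standard state do? The harmonic count then reads as a barrier of 24.6 kcal/mol above the separated molecules, in free energy (harmonic, 1 M) at ωB97M-V/def2-TZVP//B3LYP-D3(BJ)/def2-SVP in the gas phase. The Grimme count comes out as a barrier of 25.0 kcal/mol above the separated molecules, in free energy (low modes after Grimme, 1 M) at ωB97M-V/def2-TZVP//B3LYP-D3(BJ)/def2-SVP in the gas phase.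

All of this starts from the separated molecules. Where else can the count start, and how high is the saddle point from there? Taken from there, the climb comes out as a barrier of 18.3 kcal/mol above the complex of the two partners, in electronic energy at ωB97M-V/def2-TZVP//B3LYP-D3(BJ)/def2-SVP in the gas phase. The free-energy count from the same start gives a barrier of 20.2 kcal/mol above the complex of the two partners, in free energy (low modes after Grimme, 1 atm) at ωB97M-V/def2-TZVP//B3LYP-D3(BJ)/def2-SVP in the gas phase. With the other standard state the calculation has a barrier of 20.2 kcal/mol above the complex of the two partners, in free energy (low modes after Grimme, 1 M) at ωB97M-V/def2-TZVP//B3LYP-D3(BJ)/def2-SVP in the gas phase.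

How far apart do the two starting points lie? Counted from the complex of the two partners the barrier in electronic energy at B3LYP-D3(BJ)/def2-SVP in the gas phase is 8.8 kcal/mol higher than counted from the separated molecules. The depth of the complex is no sharp number here: in a double-zeta basis close partners borrow each other's basis functions, and that lowers both the complex and the transition state by a few kcal/mol against the separated molecules.

Where does the step lead, once both new bonds stand? It leads to the product `C[C@@H]1N=NC=C1CC(=O)N(C)C`, with its ring of five atoms.

The step shows a reaction energy of -49.6 kcal/mol between the minima at the two ends of the path, in electronic energy at B3LYP-D3(BJ)/def2-SVP in the gas phase. It has a reaction energy of -53.8 kcal/mol between the minima at the two ends of the path, in electronic energy at ωB97M-V/def2-TZVP//B3LYP-D3(BJ)/def2-SVP in the gas phase.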